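`N[S@@+]([O-])(=NC(=O)Nc1ccc(Cl)cc1)c1ccc([CH:5]=[O:4])cc1.[IrH+:1]<-1<-2<-3<-4<-5(<-[c-]6(C)[c]1(C)[c]4(C)[c]3([c]62C)C)[N:7](S(=O)(c1ccc(cc1)C)=O)CC[NH2:3]5`

The organic partner is an aromatic aldehyde: C5 carries O4 and sits on a benzene ring, and at the para position of that ring a sulfur atom bears an amino group, an oxygen and a nitrogen that leads into a urea ending in a para-chlorophenyl ring. The step pairs it with an iridium complex carrying H1 on Ir1 and H3 on N3.

`N[S@@+]([O-])(=NC(=O)Nc1ccc(Cl)cc1)c1ccc([CH:5]=[O:4])cc1.[IrH+:1]<-1<-2<-3<-4<-5(<-[c-]6(C)[c]1(C)[c]4(C)[c]3([c]62C)C)[N:7](S(=O)(c1ccc(cc1)C)=O)CC[NH2:3]5>>N[S@@+]([O-])(=NC(=O)Nc1ccc(Cl)cc1)c1ccc([CH2:5][OH:4])cc1.[Ir+:1]<-1<-2<-3<-45([N:7](CC[NH:3]5)S(=O)(c5ccc(C)cc5)=O)<-[c]5(C)[c]1(C)[c]2([c-]3([c]45C)C)C`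

At the start and at the end the two molecules make up one complex. A neural network potential named OrbMol v2 yielded both geometries and energies. Arrows in the drawing mark atoms through which ligands lend electrons to the metal, and neighbouring carbons with arrows are held side-on as one unit. At the start Ir1 holds pentamethylcyclopentadienyl and a tosylated ethylenediamine. A carbon chain joins N7 to N3, which keeps H3, and H1 sits on Ir1 itself. The charges drawn on the metal and on its ring cancel, and the complex is neutral. What happens here is the reduction of a carbonyl group by an iridium hydride and the amine bound beside it. As the drawing has it, C5-H1 and O4-H3 form, and Ir1-H1 and N3-H3 break.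

The forecaster had the drawing, the kind of step, the method and a note on the starting form, but no number. The forecaster took H1 for strongly hydridic, as the electron-rich methylated ring pushed density onto iridium, and it reckoned that the sulfonyl group on N7 made N3-H3 a better hydrogen-bond donor, giving a starting complex with O4 already held by H3, a stabilisation that counted against the barrier. It judged that the sulfur-bearing group withdrew electrons and made C5 ready to accept hydride, though the polar side chain might add some hold on the starting form and raise the barrier a little. It gave the placing of the arene little weight, seeing small steric clash but also the loss of an attractive contact between arene and methylated ring, at a minor cost. It pictured one concerted but asynchronous transfer, with hydride moving first while H3 stayed mostly on N3, and with the proton following late as O4 grew basic, perhaps without a separate intermediate. With nothing present to stabilise charge, it dismissed separated ion pairs and required the proton to keep pace enough to limit charge build-up. It placed the saddle point central to slightly early for the hydride, with Ir1-H1 only somewhat stretched and H1 still far from C5, and it settled on a low yet real barrier.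

OrbMol v2 aims to copy ωB97M-V/def2-TZVPD; a small network taught at that level on similar steps corrected its electronic energies. The electronic energies hold no zero-point energy, and a hydrogen moves in this step. Numbers mean gas-phase electronic energy, counted from the starting form. What does the step cost? It takes a climb of 17.3 kcal/mol to the saddle point. The barrier is counted from a single arrangement and conformer of the partners, and a lower one may exist. The guess for the barrier, 8.0 kcal/mol, ended up 9.3 kcal/mol too low. The end minus the start comes to -0.9 kcal/mol, and the two count as level. In the arrangement computed, the aromatic ring on C5 points away from the ring ligand of Ir1.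

Where do the moving hydrogens stand? The hydride still bridges metal and carbon at the saddle point, nearer to carbon, while the proton is on the move. At the outset Ir1-H1 is 1.60 Å, at the top 1.94 Å, and at the outset N3-H3 is 1.02 Å, at the top 1.19 Å. The forecast of 1.74 Å for Ir1-H1 in the transition structure turned out 0.20 Å too short. C5-H1 moves from 1.20 Å at the top to 1.09 Å at the finish. On C5-H1 at the transition state the forecaster gave 1.60 Å, which is 0.40 Å too long. At the finish O4-H3 comes to 0.97 Å. What of the carbonyl and the metal's nitrogens? O4-C5 comes to 1.33 Å at the top, against 1.21 Å at the outset and 1.41 Å at the finish. Ir1-N3 moves from 2.15 Å through 2.09 Å at the top to 1.94 Å, and at the outset Ir1-N7 is 2.11 Å, at the top 2.07 Å, at the finish 2.04 Å. How does the saddle point look from the side of the two hydrogens? The angle Ir1-H1-C5 is 142° at the top, and at the top the angle N3-H3-O4 comes to 163°. The saddle-point length of O4-H3 is left out, as the method fixes it less well. The remaining steps of the cycle were not calculated.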